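`[CH2:5]=[S+:6][O-:2].C[C:7](C)=[CH:9]c1ccncc1>>C[C:7]1(C)[O:2][S:6][CH2:5][C@@H:9]1c1ccncc1`

`[CH2:5]=[S+:6][O-:2].C[C:7](C)=[CH:9]C(F)(F)F>>C[C:7]1(C)[O:2][S:6][CH2:5][C@@H:9]1C(F)(F)F`

Read from left to right, both reactions drawn here are of one class: each is a 1,3-dipolar cycloaddition of a sulfine (a thiocarbonyl oxide) to an alkene.

The 4-pyridyl member and the trifluoromethyl member share the same sulfine, a three-atom chain in which the methylene carbon C5 is double-bonded to S6, and S6, drawn with a positive formal charge, carries O2, drawn with a negative one. They also share the alkene core: C7 bears two methyl groups and is double-bonded to C9, which bears one hydrogen. In each reaction, two bonds form: C5-C9 joins the methylene end of the sulfine to the alkene carbon C9, and O2-C7 joins the oxygen end to the alkene carbon C7. The C5-S6 bond drops to a single bond, and the C7-C9 bond drops to a single bond. The one group that is changed stands directly on C9, an atom that receives a new bond. In the 4-pyridyl member it is a pyridine ring, attached through the ring carbon opposite its nitrogen; in the trifluoromethyl member it is a carbon bearing three fluorines. Each product is a neutral, saturated five-membered ring of O2, S6, C5, C9 and C7, with the two methyl groups on C7 and the changed group on C9, which also keeps its hydrogen.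

Both members' barriers are counted from the separated molecules; both levels use one set of geometries, optimised at B3LYP-D3(BJ)/def2-SVP; the numbers compared are electronic energies in the gas phase; at 1.0 kcal/mol or less a gap counts as too close to call.

For the 4-pyridyl member the barrier at B3LYP-D3(BJ)/def2-SVP is 7.3 kcal/mol, for the trifluoromethyl member it is 5.9 kcal/mol: the trifluoromethyl member has the lower barrier, by 1.4 kcal/mol.

The 4-pyridyl member comes to a barrier of 18.0 kcal/mol at ωB97M-V/def2-TZVP, the trifluoromethyl member to one of 17.3 kcal/mol; with 0.7 kcal/mol between the two, the barriers are too close to call.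

Going from B3LYP-D3(BJ)/def2-SVP to ωB97M-V/def2-TZVP, the barrier of the 4-pyridyl member moves by +10.7 kcal/mol, that of the trifluoromethyl member by +11.4 kcal/mol; with its sign, as the trifluoromethyl member's barrier less the 4-pyridyl member's, the gap reads -1.4 kcal/mol and then -0.7 kcal/mol: a move of 0.7 kcal/mol.

Across 436 counted pairs of 356 reactions in this class, 11.6 kcal/mol is the median size of a barrier's move and 0.7 kcal/mol that of a gap's; eight of ten gaps move by 1.1 kcal/mol or less; counted over the 297 pairs whose gap is called at B3LYP-D3(BJ)/def2-SVP: the same order at ωB97M-V/def2-TZVP in 249, the other order in none, too close to call in 48; this pair is one of those counted.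

As for a further pair of this class, what the gap is at B3LYP-D3(BJ)/def2-SVP serves as the estimate at ωB97M-V/def2-TZVP, and eight of ten stay within 1.1 kcal/mol of that; a barrier by itself moves by 11.6 kcal/mol in the median, at least twice as far as a gap (0.7 kcal/mol); what is counted is what the change of level does to a pair's gap, not the error of either level.

This pair's gap moves by 0.7 kcal/mol, within the allowance of 1.1 kcal/mol; the trifluoromethyl member has the lower barrier at B3LYP-D3(BJ)/def2-SVP; at ωB97M-V/def2-TZVP the two are too close to call.

How often such an estimate holds was counted on some computed cases of the class; for further cases it may hold less often.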